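I start from the step as drawn: `Br/[CH:1]=[CH:6]/[CH:8]=[CH2:3].O=C1OCC[C:2]1=[CH2:5]>>O=C1OCC[C@@:2]12[C@H:1](Br)[CH:6]=[CH:8][CH2:3][CH2:5]2`. At first sight the forecaster reasoned that the carbonyl should drain electron density from C5, the methylene end of the exocyclic double bond. As drawn, from left to right, this step is a Diels-Alder reaction. Partner A is `[CH2:3]=[CH:8]/[CH:6]=[CH:1]/Br`, which bears C1, C3, C6 and C8, and partner B is `[CH2:5]=[C:2]1CCOC1=O`, which bears C2 and C5.

I read the drawing before anything else. Two bonds form, C3-C5 and C1-C2, and a new six-membered ring closes. C6-C1 drops to a single bond. C3-C8 drops to a single bond as well. C8-C6 rises to a double bond, and C5-C2 drops to a single bond. The bromine stays on C1. C3 and C5 are both plain methylene ends. C2 sits beside the carbonyl carbon and a ring methylene, and in the product it is quaternary.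

Now I follow the forecast through. The forecaster reasoned that C3-C5 should be the shorter new bond at the transition state, since it joins the unsubstituted diene end to the most electrophilic site. It expected C1-C2 to stay long, because that bond joins the bromine-bearing carbon to the carbon that becomes quaternary. The forecaster reasoned that the conjugated carbonyl should help the dienophile, and that the halogen and the new quaternary centre should add to the barrier. The forecaster pictured long bonds and a diene only partly flattened, so the transition state should be early and resemble the reactants.

That is the forecast, and I leave it there. I turn to the calculation and take the saddle point itself. It has a single imaginary frequency of 468i cm-1, and the path has a single stage. The optimised structure has a C3-C5 distance of 2.05 Å at the transition state. The forecast of 2.12 Å for C3-C5 proved 0.07 Å too long, which counts as a hit. For the other new bond I read a C1-C2 distance of 2.53 Å. The forecast of 2.48 Å for C1-C2 proved 0.05 Å too short, which counts as a hit. The path closes at a C3-C5 distance of 1.53 Å at the product end of the path and a C1-C2 distance of 1.54 Å.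

Next I want the cost of reaching that geometry. I need a frame for the energies: here the level is ωB97X-D/def2-TZVP//B3LYP-D3(BJ)/def2-SVP in the gas phase, energies are told in enthalpy and a barrier is measured from the separated molecules, save where something else is named. I split the cost between the two molecules and their contact: the 18.0 kcal/mol of electronic energy to distort partner A, the 11.9 kcal/mol of electronic energy to distort partner B and the electronic interaction energy of -20.1 kcal/mol between them add up to the barrier of 9.8 kcal/mol in electronic energy above the separated molecules at B3LYP-D3(BJ)/def2-SVP in the gas phase. One check on the medium comes next: going from the gas phase to the SMD (solvation model based on density) continuum model of acetonitrile at B3LYP-D3(BJ)/def2-SVP, in electronic energy, raises the barrier, counted from the separated molecules, by 1.1 kcal/mol. Now I go for the height of the barrier, and I compare functionals on the same geometries. One set of structures, the saddle point and the minima on both sides as optimised at B3LYP-D3(BJ)/def2-SVP, gives a barrier in enthalpy above the separated molecules in the gas phase of 10.9 kcal/mol at B3LYP-D3(BJ)/def2-SVP, 22.8 kcal/mol at B3LYP/6-31G(d), 10.7 kcal/mol at B3LYP-D3(BJ)/6-31G(d), 12.3 kcal/mol at PBE0-D3(BJ)/def2-TZVP and 19.3 kcal/mol at ωB97X-D/def2-TZVP. The blind forecast of 20.5 kcal/mol for the barrier in enthalpy above the separated molecules at ωB97X-D/def2-TZVP//B3LYP-D3(BJ)/def2-SVP in the gas phase proved 1.2 kcal/mol too high, which counts as a hit.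

How much comes out at the far end of the step? The calculation gives a -42.4 kcal/mol reaction energy at ωB97X-D/def2-TZVP//B3LYP-D3(BJ)/def2-SVP in the gas phase, in enthalpy, between the separate, relaxed molecules of the two sides.

I move on to the electrons. Which orbital pair stands closer? The gap from the HOMO of partner B to the LUMO of partner A at B3LYP-D3(BJ)/def2-SVP, 6.1 eV, is larger than the gap from the HOMO of partner A to the LUMO of partner B at B3LYP-D3(BJ)/def2-SVP, 5.0 eV. One definition comes before I go further: by bond order is meant the Wiberg bond order in the IAO basis, by charge the IAO charge, at B3LYP-D3(BJ)/def2-SVP. Charge flow at the saddle point is the next thing I check: partner A has given up 0.08 e of charge at the transition state, and partner B has taken up 0.08 e of charge at the transition state.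

One question remains: how far has the bonding moved at the saddle point? The two new bonds carry a C3-C5 bond order of 0.47 at the transition state and a C1-C2 bond order of 0.24. In the old framework I find a C8-C6 bond order of 1.36 and a C6-C1 bond order of 1.54. C3-C5 has made 46% of its change in bond order, and C1-C2 has made 24% of its change in bond order. The two forming bonds have made 35% of their change in bond order on average. The blind forecast that the transition state would be early holds: the saddle point is early.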